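Frontier orbital energies open the analysis of the step `COC(=O)CC[C:8][O:6]C.CC[SiH3:2]>>CC[SiH2:2][C@@H:8](CCC(=O)OC)[O:6]C`, in which partner A is `C[O:6][C:8]CCC(=O)OC`, which bears O6 and C8, and partner B is `CC[SiH3:2]`, which bears H2 and Si2. The calculation places the HOMO of partner A at -5.6 eV at B3LYP-D3(BJ)/def2-SVP and the LUMO of partner A at -0.9 eV at B3LYP-D3(BJ)/def2-SVP. Beside these stand the HOMO of partner B at -8.3 eV at B3LYP-D3(BJ)/def2-SVP and the LUMO of partner B at 1.0 eV at B3LYP-D3(BJ)/def2-SVP. Which pairing of filled and empty orbital has the narrower gap? The gap from the HOMO of partner A to the LUMO of partner B at B3LYP-D3(BJ)/def2-SVP, 6.5 eV, is smaller than the gap from the HOMO of partner B to the LUMO of partner A at B3LYP-D3(BJ)/def2-SVP, 7.4 eV.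

As drawn, from left to right, this step is an insertion of a singlet carbene into the Si-H bond of a hydrosilane. The drawn structures fix the bond changes: C8-Si2 and C8-H2 form, and Si2-H2 breaks. Two bonds form and one breaks, and C8 receives both silicon and hydrogen. In partner A, C8 carries O6, which bears a methyl group, and a chain of two methylene groups that ends in the ester group. In partner B, Si2 carries an ethyl group and two hydrogens besides H2. Three questions are open. How far do silicon and hydrogen each stand from C8 at the transition state? Which of the two new bonds has come further? Which partner gives up electrons on the way?

The optimised saddle point has 2.21 Å for C8-Si2 and 1.97 Å for C8-H2 and 1.54 Å for Si2-H2 at the transition state. The breaking bond starts from an Si2-H2 distance of 1.49 Å at the reactant end of the path. The new bonds end with a C8-Si2 distance of 1.91 Å at the product end of the path and a C8-H2 distance of 1.11 Å. To compare progress on a common scale, note that bond orders are Wiberg bond orders in the IAO basis and charges are IAO charges, at B3LYP-D3(BJ)/def2-SVP. The transition state carries C8-Si2 with a bond order of 0.44 at the transition state, C8-H2 with a bond order of 0.19 and Si2-H2 with a bond order of 0.71. The bond from C8 to the methoxy oxygen appears as O6-C8 with a bond order of 1.33. Of the two new bonds, at the transition state, C8-H2 is less advanced than C8-Si2: C8-Si2 has covered 48% of the way to its product bond order at the transition state, and C8-H2 has covered 21% of the way to its product bond order. For the breaking bond, Si2-H2 has covered 25% of the way to its product bond order, and at the transition state, Si2-H2 and C8-H2 are about equally far along. Where on the path does this point lie? The three forming and breaking bonds have made 31% of their change in bond order on average at the transition state, and the transition state is early.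

What motion carries the system across? The saddle point has a single imaginary frequency of 157i cm-1, and of the stretching of the three forming and breaking bonds in the imaginary mode, C8-H2 makes up 60%. As for the flow of electrons, partner A has given up 0.08 e of charge at the transition state, and partner B has taken up 0.08 e of charge at the transition state.

For the energies, unless the sentence names something else, read every energy as free energy (harmonic, 1 M) at ωB97M-V/def2-TZVP on geometries from B3LYP-D3(BJ)/def2-SVP in the gas phase and every barrier as measured from the complex of the two partners. What does it cost to bend each partner into shape? The electronic distortion energy of partner B at B3LYP-D3(BJ)/def2-SVP in the gas phase, 9.2 kcal/mol, is larger than that of partner A, 4.1 kcal/mol. Against this cost stands an electronic interaction energy of -15.4 kcal/mol between the two distorted partners at the transition state at B3LYP-D3(BJ)/def2-SVP in the gas phase.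

How high is the barrier? The calculation gives an 8.9 kcal/mol barrier in free energy (harmonic, 1 M) above the complex of the two partners at ωB97M-V/def2-TZVP//B3LYP-D3(BJ)/def2-SVP in the gas phase. Where does the step end? The two ends of the path are separated by a reaction energy of -53.4 kcal/mol in free energy (harmonic, 1 M) between the minima at the two ends of the path at ωB97M-V/def2-TZVP//B3LYP-D3(BJ)/def2-SVP in the gas phase.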